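The bromo member: `COC(=O)Oc1cccc([C:5]#[N+:7][S-:4])c1.Br[C:1]#[CH:3]>>COC(=O)Oc1cccc(-[c:5]2[n:7][s:4][cH:3][c:1]2Br)c1`. The chloro member: `COC(=O)Oc1cccc([C:5]#[N+:7][S-:4])c1.Cl[C:1]#[CH:3]>>COC(=O)Oc1cccc(-[c:5]2[n:7][s:4][cH:3][c:1]2Cl)c1`. Each of the two reactions drawn here, read from left to right, is a 1,3-dipolar cycloaddition of a nitrile sulfide to an alkyne.

The single change between the two structures is the halogen on C1 of the alkyne: bromine in the bromo member, chlorine in the chloro member. The nitrile sulfide is the same molecule in both. It carries a benzene ring with two substituents in a meta relation: a methyl carbonate group, joined to the ring through oxygen, and the nitrile sulfide unit, joined through C5. In that unit C5 is triply bonded to N7, and N7 is bonded to S4; N7 bears a formal positive charge and S4 a formal negative charge. The alkyne in each member is a terminal haloalkyne, with C1 triply bonded to C3 and a hydrogen on C3. In both members two new bonds form: C5-C1 and S4-C3. No bond breaks as drawn. C5-N7 and C1-C3 stay as bonds of the new ring, and neither is drawn triple in the product. The halogen sits directly on a reacting atom: C1, the atom that takes up the new bond to C5. Each product is an isothiazole, a five-membered ring of three carbons, one nitrogen and one sulfur. Around that ring the atoms run C5, N7, S4, C3, C1, with the benzene ring on C5, the halogen on C1 and the hydrogen on C3.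

Both levels are asked on one set of geometries, optimised at B3LYP-D3(BJ)/def2-SVP; every barrier below is an electronic energy in the gas phase; two barriers that lie 1.0 kcal/mol or less apart count as too close to call; a barrier means, for both members, the height above the separated molecules. The barriers at B3LYP-D3(BJ)/def2-SVP are 7.5 kcal/mol for the bromo member and 8.0 kcal/mol for the chloro member; at 0.5 kcal/mol apart the two are too close to call. At B3LYP-D3(BJ)/def2-TZVP one finds a barrier of 9.2 kcal/mol for the bromo member and of 10.3 kcal/mol for the chloro member, a gap of 1.1 kcal/mol with the bromo member as the lower. Between B3LYP-D3(BJ)/def2-SVP and B3LYP-D3(BJ)/def2-TZVP the two barriers move by +1.7 kcal/mol (the bromo member) and +2.3 kcal/mol (the chloro member); taken as the chloro member's barrier less the bromo member's, the gap is +0.5 kcal/mol at B3LYP-D3(BJ)/def2-SVP and +1.1 kcal/mol at B3LYP-D3(BJ)/def2-TZVP, a move of 0.6 kcal/mol. Among 312 counted pairs that 247 reactions of the class form, the sizes of the moves have these medians: 2.2 kcal/mol for a barrier, 0.2 kcal/mol for a gap; for eight of ten gaps the move is 0.6 kcal/mol or less; 99 of the pairs have a gap that is called at B3LYP-D3(BJ)/def2-SVP: at B3LYP-D3(BJ)/def2-TZVP the order is kept in 81 of these, turned round in none and too close to call in 18; the count holds this pair too. With a further pair of the class in view, the gap at B3LYP-D3(BJ)/def2-SVP stands for the gap at B3LYP-D3(BJ)/def2-TZVP, give or take 0.6 kcal/mol in eight cases of ten; against a gap's 0.2 kcal/mol, a barrier's own median move is 2.2 kcal/mol: twice as much or more; how true either level is lies outside these numbers. With 0.6 kcal/mol, the move of this pair's gap lies within the 0.6 kcal/mol that eight of ten keep; and an order that cannot be called at B3LYP-D3(BJ)/def2-SVP is called at B3LYP-D3(BJ)/def2-TZVP: the lower barrier is the bromo member's.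

How often such an estimate holds was counted on some computed cases of the class; for further cases it may hold less often.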